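`[CuH:5]<-1<-2(<-[P](CC[P:4]2(C)C)(C)C)<-[CH2:1]=[CH:3]1[C@@]1(CC[C@H](C[C@H]1C(=C)COC(c1cc(F)ccc1)=O)C(=C)C)C`

My organic partner is a terminal alkene, the vinyl unit C1-C3 on a cyclohexane ring, and it sits side-on on Cu5. I write the step out. `[CuH:5]<-1<-2(<-[P](CC[P:4]2(C)C)(C)C)<-[CH2:1]=[CH:3]1[C@@]1(CC[C@H](C[C@H]1C(=C)COC(c1cc(F)ccc1)=O)C(=C)C)C>>[Cu:5]<-1([C@H:3]([C@@]2(C)[C@H](C(=C)COC(=O)c3cc(ccc3)F)C[C@@H](CC2)C(C)=C)[CH3:1])<-[P:4](C)(CC[P]1(C)C)C`. Arrows in the drawing mark atoms through which ligands lend electrons to the metal, and arrows from neighbouring carbons stand together for one side-on hold. I read the metal first. Cu5 holds the hydride H5, the alkene, and P4 with the second phosphorus atom of a chelate. At the start Cu5 carries bis(dimethylphosphino)ethane.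

Now the organic part. The ring carbon bearing C3 also carries a methyl group. The ring carbon beside it carries a side arm with its own alkene, and that arm ends in a meta-fluorobenzoate ester. Further round the ring sits an isopropenyl group.

Which atoms move? As the drawing has it, C1-H5 forms while Cu5-H5 and Cu5-C1 break. At the end C1 is a methyl group on C3, and C3 sits on Cu5 as an alkyl carbon. What happens here is the shift of a hydride from copper to the end carbon of a bound alkene. I still have questions about the drawing. Could the addition run the opposite way along C1-C3? The direction of addition was set by the drawing and not found by the calculation, and the direction with Cu5 on C1 is not told here. Could the hydride go for the ester or one of the other alkenes instead? Whether the hydride would take another group of the molecule first was not examined. Which spin state do I use? The complex was taken as a singlet throughout.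

I turn to the three points. The source of both energies and geometries is OrbMol v2, a neural network potential; OrbMol v2 approximates ωB97M-V/def2-TZVPD; a small network taught at this level on like steps corrected energies and geometries alike. I follow H5 first. At the start Cu5-H5 is 1.59 Å, at the transition state 1.61 Å. At the transition state C1-H5 is 1.62 Å, at the end 1.09 Å. Then I look at the end carbon on the metal. Cu5-C1 goes from 2.14 Å at the start to 2.09 Å at the transition state and to 2.92 Å at the end. Next comes the link between the alkene carbons. C3-C1 moves from 1.36 Å through 1.43 Å at the saddle to 1.53 Å. I finish the shape with the other contacts on Cu5. At the end Cu5-C3 reads 2.00 Å. Cu5-P4 moves from 2.24 Å at the saddle to 2.27 Å at the end.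

Now I take the energies. Energies are gas-phase electronic energy, measured from the starting form. I write down a 12.4 kcal/mol barrier for this step. A single initial conformer underlies the barrier. Counted from the start, the final form is 10.6 kcal/mol lower. I keep a caution beside these figures. Zero-point energy is left out of the electronic energies, while a hydrogen moves in this step.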